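Which bonds change in the step below, what sits at its reacting atoms, and what barrier does the calculation give for it?

The step as drawn is `CC(=O)[N-:5][N+:6](C)=[CH2:3].CO[C:4](C)=[CH2:2]>>CO[C@:4]1(C)[N:5](C(C)=O)[N:6](C)[CH2:3][CH2:2]1`, and the groups stand on its reacting atoms as follows: an acetyl group on N5, a methyl group on N6, a methoxy group and a methyl group on C4, and hydrogens alone on C3 and C2. As drawn, from left to right, this step is a 1,3-dipolar cycloaddition of an azomethine imine to an alkene.

The azomethine imine `[CH2:3]=[N+:6](C)[N-:5]C(C)=O` supplies a chain of three atoms: C3, N6 and N5. N5 carries the formal negative charge and N6 the formal positive charge, and C3 is a methylene end joined to N6 by a double bond. The alkene `[CH2:2]=[C:4](C)OC` supplies two atoms: C2 is its methylene end, and C4 is the alkene carbon that bears the methoxy and methyl groups. Two bonds form. C3-C2 forms between the two methylene ends, and N5-C4 forms between the acetyl-bearing nitrogen and the methoxy-bearing carbon. C3-N6 drops to a single bond, and C2-C4 drops to a single bond. The formal charges on N5 and N6 are absent from the drawn product.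

The product `CO[C@@:4]1(C)[CH2:2][CH2:3][N:6](C)[N:5]1C(C)=O` holds a new saturated ring of five atoms, two of them nitrogen. In it, C4 is a stereocentre that keeps its methoxy and methyl groups, and C3 and C2 are now linked methylene groups.

The geometries come from B3LYP-D3(BJ)/def2-SVP; the barriers, electronic energies in the gas phase, count from the separated molecules. The transition state computed for this step is the endo one. Endo and exo go by the alkene's methyl group here, and not by its ether group. This step's barrier is 13.1 kcal/mol at M06-2X/def2-TZVP and 12.5 kcal/mol at ωB97M-V/def2-TZVP: it moves by -0.6 kcal/mol. Of its class 95 steps are computed alike: for them that move has a median of -0.2 kcal/mol, and eight of ten lie between -0.7 kcal/mol and +0.1 kcal/mol: this step lies inside that span. The class's median move, -0.2 kcal/mol, is small: what counts on a next step of this class computed alike is the allowance: the barrier at M06-2X/def2-TZVP with the median added came within 0.5 kcal/mol of the barrier at ωB97M-V/def2-TZVP in eight of ten or more of these steps. For this step the sum is 12.9 kcal/mol and the barrier at ωB97M-V/def2-TZVP 12.5 kcal/mol: 0.4 kcal/mol apart, within the allowance; without the median added the miss is 0.6 kcal/mol; this step is one of the 95 steps counted.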